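`N[C:2]1=[C:8](N)C[O:3][C:4]1=[O:9]`

Question: what does replacing the amino group on C8 by a hydroxy group do to the ring contraction of this lactone to an epoxide that carries a ketene?

The single change is the group on C8. The amino member is `N[C:2]1=[C:8](N)C[O:3][C:4]1=[O:9]` and the hydroxy member is `N[C:2]1=[C:8](O)C[O:3][C:4]1=[O:9]`. Every other atom is the same in the two structures, including the amino group on C2. The amino member reacts as `N[C:2]1=[C:8](N)C[O:3][C:4]1=[O:9]>>N[C:2](=[C:4]=[O:9])[C:8]1(N)C[O:3]1`, and the hydroxy member goes the same way to `N[C:2](=[C:4]=[O:9])[C@@:8]1(O)C[O:3]1`.

Where does the varied group sit? It stands on an atom that receives a new bond. O3 leaves the carbonyl carbon C4 and attaches to C8. C8-O3 forms and closes a ring of three atoms. C4-O3 breaks and the ring of five atoms opens. C2-C8 drops to a single bond, and C4-C2 rises to a double bond, which gives the ketene unit. The reacting atoms C8, O3, C4 and C2 form a ring of four atoms at the transition state.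

Three things are open. How high is the barrier in each member? How far have the two bonds to O3 come at each transition state? What charge does C8 carry there?

For the energies, barriers are counted from the minimum at the reactant end of the path; unless something else is named they are given in electronic energy, in the gas phase, at ωB97M-V/def2-TZVP//B3LYP-D3(BJ)/def2-SVP. The calculation finds that going from the amino member to the hydroxy member raises the barrier in electronic energy above the minimum at the reactant end of the path at ωB97M-V/def2-TZVP//B3LYP-D3(BJ)/def2-SVP in the gas phase by 2.3 kcal/mol, from 67.5 kcal/mol to 69.8 kcal/mol.

Now the transition states; bond orders are Wiberg bond orders in the IAO basis and charges are IAO charges, at B3LYP-D3(BJ)/def2-SVP. The group stands on C8. The bond to ask about at the outset is C8-O3, the one that this carbon receives. The calculation gives that the share of its change in bond order that C8-O3 has made at the transition state of the hydroxy member, 50%, is smaller than that at the transition state of the amino member, 56%. Next comes the bond that O3 gives up, and here the share of its change in bond order that C4-O3 has made at the transition state of the amino member, 84%, is larger than that at the transition state of the hydroxy member, 77%.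

Which of the two bonds has come further within each member? According to the calculation, at the transition state of the amino member, C8-O3 is less advanced than C4-O3. Likewise, at the transition state of the hydroxy member, C8-O3 is less advanced than C4-O3. As for the place on the path, the calculation finds that the transition state is late in both members.

Then the charges on the reacting atoms. On the carbon that bears the varied group, the calculation gives that the charge on C8 at the transition state of the hydroxy member, 0.37 e, is more positive than that at the transition state of the amino member, 0.27 e. For the other atoms, the two members are about the same in the charge on C4 and the charge on O3, all at the transition state.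

Where does the step end? The calculation gives that the reaction energy in electronic energy between the minima at the two ends of the path at ωB97M-V/def2-TZVP//B3LYP-D3(BJ)/def2-SVP in the gas phase for the amino member, 58.0 kcal/mol, is higher than that for the hydroxy member, 54.0 kcal/mol.

How does the barrier look at the level of the geometries themselves? There the calculation gives a 66.7 kcal/mol barrier in electronic energy above the minimum at the reactant end of the path at B3LYP-D3(BJ)/def2-SVP in the gas phase for the amino member. Its counterpart is a 67.8 kcal/mol barrier in electronic energy above the minimum at the reactant end of the path at B3LYP-D3(BJ)/def2-SVP in the gas phase for the hydroxy member.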